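`C[C@H]1C[C@:9]2(C)[N:1]=[CH:3][C@H:6]1[N:7]=[N:2]2>>C[C@H]1C[C:9](C)=[N:1][CH:3]=[CH:6]1.[N:7]#[N:2]`

`CC(=O)O[C@@H]1C[C@@:9]2(C)[N:1]=[CH:3][C@@H:6]1[N:7]=[N:2]2>>CC(=O)O[C@@H]1C[C:9](C)=[N:1][CH:3]=[CH:6]1.[N:7]#[N:2]`

One class holds both reactions shown: taken from left to right as drawn, either one is a retro-Diels-Alder loss of dinitrogen from the bridged adduct of an azine and an alkene or allene.

The methyl member and the acetoxy member have the same reacting core. On the left-hand side of each stands one bridged molecule, whose bridgeheads C9 and C6 are joined by three bridges of two atoms: N2 and N7, linked by a double bond; N1 and C3, also linked by a double bond; and two ring carbons, a methylene next to C9 and a substituted carbon next to C6. On the right-hand side of each stand two molecules: dinitrogen, made of N2 and N7, and a six-membered ring of C9, N1, C3, C6 and those two ring carbons. C9-N2 and C6-N7 break. The right-hand side has a C9-N1 double bond and a C6-C3 double bond, which the left-hand side lacks, and a triple bond between N2 and N7 in place of the double bond; N1 and C3 are joined there by a single bond. One group is changed: the methyl member carries a methyl group on the substituted ring carbon, the acetoxy member an acetoxy group. On both sides this carbon is bonded to C6, which places the group next to an atom whose bonds change; the methylene stands between the substituted carbon and C9.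

Structures are not part of the comparison: reactants and products are the gas-phase ones in both media; which member has the lower, that is the more negative, reaction energy is said only for differences above 1.0 kcal/mol; the reaction energies compared are electronic ones, from the single level B3LYP-D3(BJ)/def2-SVP; a reaction energy is, for both members, the difference between the separate, relaxed molecules of the two sides, left-hand side subtracted from right-hand side.

In the gas phase the methyl member shows a reaction energy of -31.9 kcal/mol, the acetoxy member one of -33.1 kcal/mol; the acetoxy member's reaction energy is the lower of the two, by 1.2 kcal/mol.

Taken in a conductor-like polarizable continuum model of toluene, the reaction energy is -30.5 kcal/mol in the methyl member's case and -32.2 kcal/mol in the acetoxy member's; the two differ by 1.7 kcal/mol, with the acetoxy member the lower.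

The difference, the acetoxy member's reaction energy less the methyl member's, is itself a reaction energy: that of a formal exchange, the acetoxy member's reaction run forwards and the methyl member's run backwards.

As the medium changes, the methyl member's reaction energy shifts by +1.4 kcal/mol, the acetoxy member's by +0.9 kcal/mol; with its sign, the difference is -1.2 kcal/mol before and -1.7 kcal/mol after the change, 0.5 kcal/mol apart.

In this class, where 416 pairs of 385 reactions are counted, the median sizes are 1.3 kcal/mol for the shift of a reaction energy and 0.2 kcal/mol for the change of a difference; in eight pairs out of ten the change stays at 0.4 kcal/mol or less; a lower member can be named in the gas phase in 191 pairs: in the conductor-like model of toluene the same member is lower in 179, the other in none, and the call is too close in 12; this pair was itself counted for the class.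

In the case of one more pair from this class, estimate the difference in the conductor-like model of toluene by the one in the gas phase; eight times out of ten the two lie within 0.4 kcal/mol; of the 191 ranked pairs the ranking survives in 179; one reaction energy alone shifts by 1.3 kcal/mol in the median, at least double the 0.2 kcal/mol of a difference; agreement between the two settings is counted; the accuracy of the continuum model is a separate matter.

Held against that rule, this pair's difference changes by 0.5 kcal/mol, outside the rule's 0.4 kcal/mol; and the acetoxy member keeps the lower reaction energy from the gas phase to the conductor-like model of toluene.

How often such an estimate holds was counted on some computed cases of the class; for further cases it may hold less often.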